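In `C[C:9](=O)[C@:2]1(C)[CH:8]=[CH:6][C:7](c2ccco2)=[CH:3]1>>C[C:9](=O)[C@H:8]1[C:2](C)=[CH:3][C:7](c2ccco2)=[CH:6]1`, C9-C8 has to form and C9-C2 has to break. The step drawn here, read from left to right, is a [1,5]-sigmatropic shift of an acyl group around a cyclopentadiene ring.

The reactant is a cyclopentadiene whose five ring carbons run C2, C8, C6, C7, C3 and back to C2. C2 is the one saturated carbon of that ring. It bears a methyl group and an acetyl group, and it is drawn as a stereocentre. The acetyl group is attached through its carbonyl carbon, C9, which also holds the carbonyl oxygen and a methyl group. The ring double bonds are drawn between C8 and C6 and between C7 and C3. C8, C6 and C3 each bear one hydrogen. C7 bears a furan ring, attached through the furan carbon next to the furan oxygen.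

C9 stays attached to its oxygen and its methyl group throughout. What changes at C9 is the ring carbon that holds it: C9-C2 breaks and C9-C8 forms. C2 and C8 are neighbours in the ring, so the acetyl group stands one ring position along in the product. Four ring bonds change in the same step. C2-C3 rises to a double bond, C6-C7 rises to a double bond, C8-C6 drops to a single bond and C7-C3 drops to a single bond.

The product is again a cyclopentadiene. Its saturated ring carbon is now C8, which bears the acetyl group and a hydrogen and is drawn as a stereocentre. C2 bears its methyl group and stands in a ring double bond, and C7 still bears the furan ring.

Counted from the reactant at its lowest located minimum; in this class one molecule passes through the saddle point; all at B3LYP-D3(BJ)/def2-SVP in the gas phase, the geometries and harmonic frequencies too. Added here is the change in zero-point energy, the energy that a molecule's vibrations keep even at absolute zero. This reaction's barrier: 19.4 kcal/mol in electronic energy, 18.5 kcal/mol with zero-point energy; the correction is -0.9 kcal/mol. Over 145 counted reactions of the class: a median of -1.0 kcal/mol, -1.5 kcal/mol to -0.8 kcal/mol for four in five. What to try on a further reaction of the class: take off 1.0 kcal/mol, allow a margin of 0.5 kcal/mol; at least four cases in five stayed inside that. Here: 18.4 kcal/mol with the median correction, 18.5 kcal/mol by the calculation: 0.1 kcal/mol apart, inside the margin.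

How often such an estimate holds was counted on some computed cases of the class; for further cases it may hold less often.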